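I start with the drawing: `CC[CH:8]=[N+:1]=[N-:2].C1CC[C:6](=[S:9])CC1>>CC[C@@H:8]1[N:1]=[N:2][C:6]2(CCCCC2)[S:9]1`. C8 carries an ethyl group and one hydrogen. It is bonded to N1, and N1 is bonded to the terminal N2. N1 bears a formal plus charge and N2 a formal minus charge. The other molecule holds a six-membered carbon ring. C6 belongs to that ring and carries S9 through a double bond. Partner A is `CC[CH:8]=[N+:1]=[N-:2]`, which bears N1, N2 and C8, and partner B is `[S:9]=[C:6]1CCCCC1`, which bears C6 and S9. The step drawn here, read from left to right, is a 1,3-dipolar cycloaddition of a diazo compound to a thiocarbonyl group.

Now the bonds. C8-S9 forms and N2-C6 forms. C8-N1 drops to a single bond, and S9-C6 drops to a single bond. N1-N2 is drawn double on both sides. A five-membered ring closes, with C8, N1, N2, C6 and S9 as its members. I have three questions. Do the two new bonds grow in one go, or does one run ahead of the other? Which partner gives electrons? What does the whole thing cost?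

I go to the saddle point and take the geometry. The optimised structure has C8-S9 at 2.49 Å and N2-C6 at 2.26 Å at the transition state. The product has C8-S9 at 1.84 Å at the product end of the path and N2-C6 at 1.48 Å. Lengths alone leave the progress open, so I need bond orders. The bond orders are of Wiberg's kind, in the IAO basis and the charges are IAO charges, at B3LYP-D3(BJ)/def2-SVP. The two new bonds carry a C8-S9 bond order of 0.31 at the transition state and an N2-C6 bond order of 0.30. The bonds already drawn stand at a C8-N1 bond order of 1.34, an S9-C6 bond order of 1.54 and an N1-N2 bond order of 2.25. On average the two forming bonds stand at 30% of their change in bond order. The transition state is early. That gives me the place on the path. Now the timing. At the transition state, C8-S9 and N2-C6 are about equally far along. In the calculation, along the path C8-S9 and N2-C6 change together, and along the path the bonds change in one stage. My first question is closed.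

Next, the electrons. Two orbital pairings are on offer. The gap from the HOMO of partner B to the LUMO of partner A at B3LYP-D3(BJ)/def2-SVP, 4.5 eV, is larger than the gap from the HOMO of partner A to the LUMO of partner B at B3LYP-D3(BJ)/def2-SVP, 3.9 eV. Which way does charge actually go? In the calculation, partner A has given up 0.16 e of charge at the transition state, and partner B has taken up 0.16 e of charge at the transition state. I check one atom of partner A. The path opens with C8 with a charge of -0.22 e at the reactant end of the path and continues to C8 with a charge of -0.11 e at the transition state.

Now the cost. The level is ωB97M-V/def2-TZVP//B3LYP-D3(BJ)/def2-SVP in the gas phase, the energies are given in electronic energy and a barrier is counted from the separated molecules, unless something else is named. What does it take to bend each partner into shape? The electronic distortion energy of partner A at B3LYP-D3(BJ)/def2-SVP in the gas phase, 12.8 kcal/mol, is larger than that of partner B, 9.4 kcal/mol. How strongly do the bent partners attract each other? The calculation finds an electronic interaction energy of -18.2 kcal/mol between the two distorted partners at the transition state at B3LYP-D3(BJ)/def2-SVP in the gas phase. How high is the barrier? Level after level on the same structures (the saddle point and the minima on both sides, from B3LYP-D3(BJ)/def2-SVP), the barrier in electronic energy above the separated molecules in the gas phase reads 4.1 kcal/mol at B3LYP-D3(BJ)/def2-SVP, 11.7 kcal/mol at B3LYP/6-31G(d), 3.8 kcal/mol at B3LYP-D3(BJ)/6-31G(d), 7.5 kcal/mol at ωB97X-D/def2-SVP and 7.1 kcal/mol at ωB97M-V/def2-TZVP. I commit to the last of those values and move on. Where does the step end? It ends with a -39.7 kcal/mol reaction energy in electronic energy between the separate, relaxed molecules of the two sides at ωB97M-V/def2-TZVP//B3LYP-D3(BJ)/def2-SVP in the gas phase.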